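In `C[C:3]1(C)[C:7](=O)[NH:9][CH:6]1O>>C[C:3](C)=[CH:6]O.O=[C:7]=[NH:9]`, the bonds to be broken are C3-C7 and C6-N9, and the bonds to be made up to double bonds are C3-C6 and N9-C7. This step is classed by the bonds that change in it: a carbon-carbon bond breaks, a carbon-nitrogen bond breaks, a carbon-carbon single bond becomes a double bond and a carbon-nitrogen single bond becomes a double bond; the other members are steps that start from one molecule, taken from two public data sets and computed anew, that share this pattern. Membership goes by the changing bonds and by which of them share an atom, not by what else the molecule bears; the largest member has 9 non-hydrogen atoms.

The reactant, `C[C:3]1(C)[C:7](=O)[NH:9][CH:6]1O`, is a four-membered lactam. Each of its ring atoms is a reacting atom. C3 is the quaternary carbon: it bears two methyl groups and is bonded to C7 and C6. C7 is the carbonyl carbon, double-bonded to its oxygen, and it links C3 to N9. N9 is the amide nitrogen and bears one hydrogen. C6 stands between N9 and C3; it bears one hydrogen and a hydroxy group, with oxygen and nitrogen on the same carbon. C3-C7 and C6-N9 lie on opposite sides of the ring. At the saddle point the reacting atoms form a ring of four atoms. The new C3-C6 double bond belongs to `C[C:3](C)=[CH:6]O`, an enol with two methyl groups on C3 and a hydrogen and a hydroxy group on C6. The new N9-C7 double bond belongs to `[NH:9]=[C:7]=O`, isocyanic acid, in which C7 bears double bonds to N9 and to oxygen, and N9 bears one hydrogen.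

In this class one molecule passes through the saddle point; its barriers here are measured from the minimum at the reactant end of the path, at B3LYP-D3(BJ)/def2-SVP, on that level's own geometries and harmonic frequencies, the gas ideal at 1 atm, 298.15 K. A free energy of activation holds more than the electronic barrier: the changes in zero-point energy and thermal enthalpy, and the entropy change times minus the temperature. In electronic energy the barrier is 41.2 kcal/mol, in free energy 38.9 kcal/mol: this step's correction comes to -2.3 kcal/mol. The entropy term alone comes to -0.5 kcal/mol: a single molecule keeps its translation and nearly all its rotation on the way to the saddle point. Among 77 steps of this class the correction runs from -4.7 kcal/mol to -2.2 kcal/mol in four cases of five, with -3.5 kcal/mol as its median; the step told here lies inside that range. With 3.5 kcal/mol taken off, the electronic barrier met the barrier in free energy within 1.3 kcal/mol in at least four of five counted steps; the same serves for a further step of the class. Tried on this step: 41.2 kcal/mol with 3.5 kcal/mol taken off comes to 37.7 kcal/mol; the calculation gives 38.9 kcal/mol: 1.2 kcal/mol off, inside the margin.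

How often such an estimate holds was counted on some computed cases of the class; for further cases it may hold less often.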